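The bonds at stake can be read from the drawn step `O=[C:2]1[CH2:4][C@@H:8](c2ccccn2)[O:3]1>>O=[C:2]=[O:3].c1ccc([CH:8]=[CH2:4])nc1`: C4-C2 and C8-O3 break, and no new pair of atoms is joined. In `O=[C:2]1[CH2:4][C@@H:8](c2ccccn2)[O:3]1` the atoms C2, C4, C8 and O3 make up a four-membered ring. C8 carries the pyridine ring and one hydrogen, C4 carries two hydrogens, and C2 carries the carbonyl oxygen. The pyridine ring stays as drawn on both sides of the arrow. C2 and O3 end up in `O=[C:2]=[O:3]`, where O3-C2 rises to a double bond. C4 and C8 end up in `[CH2:4]=[CH:8]c1ccccn1`, where C4-C8 rises to a double bond. As drawn, from left to right, this step is a loss of carbon dioxide from a beta-lactone ([2+2] cycloreversion to an alkene).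

The saddle point of this step and the minima on both sides were optimised at B3LYP-D3(BJ)/def2-SVP, and every other level here is a single point on those geometries. How high is the barrier at the geometry's own level? How far does the number differ at each of the other levels? And what energy separates the two sides of the arrow? Barriers are counted from the reactant at its lowest located minimum; unless something else is named they are given in electronic energy, in the gas phase, at B3LYP-D3(BJ)/def2-SVP.

Four single-point levels remain to be taken in turn, and the shift from the geometry's own level comes before any barrier. First, in electronic energy in the gas phase, the change from B3LYP-D3(BJ)/def2-SVP to B3LYP/6-31G(d)//B3LYP-D3(BJ)/def2-SVP moves the barrier, counted from the reactant at its lowest located minimum, by 0.2 kcal/mol, which counts as about the same. Next, in electronic energy in the gas phase, the change from B3LYP-D3(BJ)/def2-SVP to M06-2X/6-311+G(d,p)//B3LYP-D3(BJ)/def2-SVP raises the barrier, counted from the reactant at its lowest located minimum, by 7.7 kcal/mol. Third, in electronic energy in the gas phase, the change from B3LYP-D3(BJ)/def2-SVP to PBE0-D3(BJ)/def2-TZVP//B3LYP-D3(BJ)/def2-SVP raises the barrier, counted from the reactant at its lowest located minimum, by 3.2 kcal/mol. Fourth, in electronic energy in the gas phase, the change from B3LYP-D3(BJ)/def2-SVP to ωB97M-V/def2-TZVP//B3LYP-D3(BJ)/def2-SVP raises the barrier, counted from the reactant at its lowest located minimum, by 7.2 kcal/mol.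

With the shifts in hand, the barriers themselves come next, in the same order. With the saddle point and the minima on both sides kept as optimised at B3LYP-D3(BJ)/def2-SVP, the barrier in electronic energy above the reactant at its lowest located minimum in the gas phase comes to 34.4 kcal/mol at B3LYP-D3(BJ)/def2-SVP, 34.6 kcal/mol at B3LYP/6-31G(d), 42.1 kcal/mol at M06-2X/6-311+G(d,p), 37.6 kcal/mol at PBE0-D3(BJ)/def2-TZVP and 41.6 kcal/mol at ωB97M-V/def2-TZVP.

The other end of the path remains: `O=C=O` and `C=Cc1ccccn1` on one side of the arrow, `O=C1C[C@@H](c2ccccn2)O1` on the other. The calculation gives a reaction energy of -11.3 kcal/mol in electronic energy between the separate, relaxed molecules of the two sides at B3LYP-D3(BJ)/def2-SVP in the gas phase. Beside it stands a reaction energy of -12.5 kcal/mol in electronic energy between the separate, relaxed molecules of the two sides at B3LYP/6-31G(d)//B3LYP-D3(BJ)/def2-SVP in the gas phase. Next come a reaction energy of -10.2 kcal/mol in electronic energy between the separate, relaxed molecules of the two sides at M06-2X/6-311+G(d,p)//B3LYP-D3(BJ)/def2-SVP in the gas phase and a reaction energy of -7.5 kcal/mol in electronic energy between the separate, relaxed molecules of the two sides at PBE0-D3(BJ)/def2-TZVP//B3LYP-D3(BJ)/def2-SVP in the gas phase. The remaining figure is a reaction energy of -9.3 kcal/mol in electronic energy between the separate, relaxed molecules of the two sides at ωB97M-V/def2-TZVP//B3LYP-D3(BJ)/def2-SVP in the gas phase.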